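Let us start with what the forecaster could see, and what it could not. It had the structures, the bonds that change, the level and the medium. It had no energy, no length, no bond order, nothing at all from the calculation. So put yourself in its seat and look at the step as drawn: `COC(=O)C[C:3]#[N+:8][S-:2].CO/[CH:6]=[CH:4]/C>>COC(=O)C[C:3]1=[N:8][S:2][C@H:6](OC)[C@H:4]1C`.

As drawn, from left to right, this step is a 1,3-dipolar cycloaddition of a nitrile sulfide to an alkene.

Partner A is `COC(=O)C[C:3]#[N+:8][S-:2]`, which bears S2, C3 and N8, and partner B is `C/[CH:4]=[CH:6]/OC`, which bears C4 and C6.

Read the drawing with me. Partner A ends in S2 on one side and C3 on the other, with N8 between them, and it carries a formal plus on N8 and a formal minus on S2. An ester group sits on the methylene attached to C3. In partner B, a double bond joins C4 and C6; C6 bears a methoxy group and C4 bears a methyl group. What must happen? C3-C4 forms and S2-C6 forms. The product holds a five-membered ring of one sulfur, one nitrogen and three carbons.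

What would someone make of that with no numbers? The forecaster reasoned that the methoxy group on C6 would push electron density onto C4. It argued that C3 would be the electrophilic end, attached to the positively charged nitrogen and the ester-bearing methylene. The larger, more diffuse sulfur should reach toward C6 from a greater distance, which should make S2-C6 the longer of the two contacts. The forecaster reasoned that a small frontier-orbital gap between the partners would keep the barrier down. The forecaster judged that the strong release of energy would pull the saddle point toward the reactants, but it concluded that the progress of C3-C4 would leave the saddle point central.

Now open the calculation. What follows is electronic energy at ωB97M-V/def2-TZVP on geometries from B3LYP-D3(BJ)/def2-SVP in the gas phase wherever nothing else is named, with each barrier counted from the complex of the two partners. The step as a whole carries a -44.0 kcal/mol reaction energy in electronic energy between the minima at the two ends of the path at ωB97M-V/def2-TZVP//B3LYP-D3(BJ)/def2-SVP in the gas phase. And how high is the climb to the saddle point? The calculation gives a 16.6 kcal/mol barrier in electronic energy above the complex of the two partners at ωB97M-V/def2-TZVP//B3LYP-D3(BJ)/def2-SVP in the gas phase. The blind forecast of 11.0 kcal/mol for the barrier in electronic energy above the complex of the two partners at ωB97M-V/def2-TZVP//B3LYP-D3(BJ)/def2-SVP in the gas phase lies 5.6 kcal/mol under the calculated value.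

Now the distances. The ring in the product has C3-C4 at 1.52 Å at the product end of the path and S2-C6 at 1.87 Å. Step back along the path and you find C3-C4 at 2.21 Å at the transition state. The forecast of 2.10 Å for C3-C4 is 0.11 Å shorter than the calculated value and counts as a hit. On the sulfur side you find S2-C6 at 3.05 Å. The forecast of 2.60 Å for S2-C6 is 0.45 Å shorter than the calculated value.

What about the frontier orbitals of the two partners? The gap from the HOMO of partner A to the LUMO of partner B at B3LYP-D3(BJ)/def2-SVP, 6.7 eV, is larger than the gap from the HOMO of partner B to the LUMO of partner A at B3LYP-D3(BJ)/def2-SVP, 5.3 eV. Before you read any bond order or charge, take the convention: the bond orders are of Wiberg's kind, in the IAO basis and the charges are IAO charges, at B3LYP-D3(BJ)/def2-SVP. How much charge crosses between the partners? Partner B has given up 0.11 e of charge at the transition state, and partner A has taken up 0.11 e of charge at the transition state.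

How far have the bonds come? The optimised structure has C3-C4 with a bond order of 0.28 at the transition state and S2-C6 with a bond order of 0.16. Among the multiple bonds of the partners, you find C3-N8 with a bond order of 2.19 and C4-C6 with a bond order of 1.56. C3-C4 has covered 29% of the way to its product bond order, and S2-C6 has covered 17% of the way to its product bond order. The two forming bonds have made 23% of their change in bond order on average. The path has a single stage, and along the path C3-C4 changes before S2-C6. The blind forecast that the transition state would be central does not hold: the saddle point is early.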